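The bonds to be made and broken are read from the labelled reaction `FC(F)(F)c1cccc([C:1]([CH:7]=[C:3]=[O:8])=[O:10])c1.FC(F)(F)[CH:9]=[O:4]>>FC(F)(F)c1cccc([C:1]2=[CH:7][C:3](=[O:8])[O:4][C@@H:9](C(F)(F)F)[O:10]2)c1`. Two new bonds form, O10-C9 and C3-O4, and each of them joins one reactant to the other. O10 is the carbonyl oxygen on C1, and C1 also carries the aryl ring, whose trifluoromethyl group stands meta to C1. C3 is the ketene carbon, double-bonded to C7 and to O8, and C7 bears one hydrogen and links C3 to C1. C9 is the carbonyl carbon of the aldehyde, bearing one hydrogen and a trifluoromethyl group, and O4 is the aldehyde oxygen. No bond breaks outright as drawn: the other changes are changes of order. C9-O4 drops to a single bond. O10-C1 and C7-C3 each drop to a single bond, and C1-C7 rises to a double bond. Read along the chain O10, C1, C7, C3, the reactant has double bonds at both ends and a single bond in the middle, and the product has a double bond in the middle and single bonds at both ends. The product as drawn holds a six-membered ring of C1, C7, C3, O4, C9 and O10, with four ring atoms from the ketene partner and two from the aldehyde. In the product, C9 carries the two ring oxygens O4 and O10 along with its hydrogen and its trifluoromethyl group, and it is drawn as a stereocentre of one configuration. C3 is now the carbonyl carbon of a cyclic ester, with O8 outside the ring. The calculation treats all of these changes as one step with one saddle point.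

Each number in a solvent rests on single points at the gas-phase geometries, in electronic energy at B3LYP-D3(BJ)/def2-SVP, and is set against the gas phase; the barrier is counted from the complex of the two partners; up to 0.5 kcal/mol counts as about the same. For this step the calculation gives a barrier of 6.7 kcal/mol in the gas phase. In acetonitrile the conductor-like model raises the barrier by 0.2 kcal/mol and SMD leaves it unchanged to the tenth of a kcal/mol: both count as about the same as in the gas phase. In toluene the conductor-like model raises the barrier by 0.2 kcal/mol and SMD leaves it unchanged to the tenth of a kcal/mol: both count as about the same as in the gas phase. Between the two solvents in the conductor-like model the barrier differs by 0.0 kcal/mol, which counts as about the same. By charge is meant the IAO charge. The labelled atoms are C1, C7, C3, O8 and O10 of the ketene partner and C9 and O4 of the aldehyde, and at them O10-C9 and C3-O4 form, C9-O4, O10-C1 and C7-C3 drop to single bonds, and C1-C7 rises to a double bond. At the transition state the labelled atoms bear about as much charge, signs aside, as at the reactant end of the path. Take 100 steps computed alike whose labelled atoms bear about as much charge, signs aside, at the transition state: acetonitrile in the conductor-like model lowers the barrier in 47 of them, leaves it about the same in 35 and raises it in 18; this step is among the 35 with about the same barrier; in SMD acetonitrile leaves this step's barrier about the same.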